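`C[N:12](C)[C:7](=[O:10])[C:9](O)=[CH2:5]>>C[N:12](C)[CH2:5][C:9](O)=[C:7]=[O:10]` is the first reaction. N12-C5 forms and N12-C7 breaks. These are the two bonds made or unmade in the drawing, and both run to the same nitrogen atom.

`C1O[C@H]1[C@H:4]1C[NH:8]1>>C1O[C@H]1[C-:4]1C[NH2+:8]1` is the second reaction. N8-H4 forms and C4-H4 breaks. Here the atom shared by the two bonds is a hydrogen.

The starting molecule of the first reaction is `C[N:12](C)[C:7](=[O:10])[C:9](O)=[CH2:5]`. It is a tertiary amide. N12 carries two methyl groups and is bonded to the carbonyl carbon C7, which is double-bonded to O10. C7 is joined to C9, and C9 bears a hydroxyl group and a double bond to the methylene end C5. The skeleton is thus an enol placed beside an amide carbonyl group.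

N12 leaves C7 and arrives at C5, taking its two methyl groups along. C9-C5 drops to a single bond. C7-C9 rises to a double bond. O10 is double-bonded to C7 on both sides of the arrow. In the product `C[N:12](C)[CH2:5][C:9](O)=[C:7]=[O:10]` the carbon C7 is doubly bonded to C9 and to O10 alike, which makes it the central carbon of a ketene. C5 has become a saturated methylene group between N12 and C9. The amide is gone, and a tertiary amine and a ketene with a hydroxyl group stand in its place.

N12, C7, C9 and C5 are four of the five named atoms, and they form a ring of four at the saddle point. O10, bonded to C7, is not part of that ring.

The starting molecule of the second reaction is `C1O[C@H]1[C@H:4]1C[NH:8]1`. Two three-membered rings, an epoxide and an aziridine, are joined by a single carbon-carbon bond. C4 is the aziridine carbon that holds the link to the epoxide, and it carries H4. N8 is the ring nitrogen, a direct neighbour of C4, and it carries one hydrogen of its own.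

H4 passes from C4 to N8. In the product `C1O[C@H]1[C-:4]1C[NH2+:8]1` the nitrogen N8 carries two hydrogens and a positive formal charge, while C4 keeps three bonds and takes a negative formal charge. Both rings are still drawn closed, and the epoxide appears unchanged. The carbon, nitrogen and oxygen atoms are linked in the same way on both sides of the arrow.

Both reactions are shifts inside one molecule: something lets go of one atom and takes hold of another. In the amide the travelling group is a dimethylamino group, and it goes from one carbon to a carbon two places along the chain. In the aziridine the traveller is a single hydrogen, and it goes to the atom next door. One product is drawn without formal charges, the other with a pair of opposite charges on adjacent ring atoms. One molecule is an open chain with two double bonds, the other a pair of small rings with single bonds throughout.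

The hydrogens can be counted group by group. The enol amide has two on its methylene end, one on the hydroxyl oxygen and six on the two methyl groups. The molecule with two rings has two on each ring methylene group, one on each of the two ring carbons that join the rings, and one on nitrogen.

Read side by side off the drawings, in the second reaction a hydrogen is among the atoms whose bonds form or break, in the first reaction none is; both start from one molecule and end as one.

The level is ωB97M-V/def2-TZVP on geometries from B3LYP-D3(BJ)/def2-SVP in the gas phase throughout; each barrier is counted from the minimum at the reactant end of the path.

Temperature 298.15 K; zero-point and thermal terms from a frequency calculation at B3LYP-D3(BJ)/def2-SVP.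

From electronic energy to free energy, the first reaction's barrier in kcal/mol reads 67.0 (electronic energy), 65.1 (zero-point energy added), 64.9 (enthalpy), 65.7 (free energy, harmonic, 1 atm), 65.4 (free energy, low modes after Grimme, 1 M).

The second reaction's barrier in kcal/mol: electronic energy 64.3; with zero-point energy 60.8; enthalpy 60.8; free energy (harmonic, 1 atm) 60.8; free energy (low modes after Grimme, 1 M) 60.8.

From 1 atm to 1 M neither free-energy barrier moves: in each reaction one species becomes one saddle point.

What is left of the last step once the standard state is set aside, -0.3 in the first reaction and 0.0 kcal/mol in the second, is the low modes' treatment after Grimme.

With a dimethylamino group travelling in one molecule and a hydrogen in the other, the calculation finds that adding zero-point energy moves the second reaction's barrier by -3.5 and the first reaction's by -1.9 kcal/mol: the second reaction's step is the lower by 1.6 kcal/mol.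

Every bond to hydrogen in the two starting molecules has been counted off the drawings, and above 2,500 cm-1 the first reaction has nine modes in the reactant and nine at the saddle point, the second seven and six; in both the first count equals the number of bonds to hydrogen atoms.

In the hydrogen shift C4-H4 breaks and N8-H4 forms, and the modes above 2,500 cm-1 move the first reaction's barrier by -0.3 and the second's by -4.6 kcal/mol: the second reaction's part is the lower by 4.3 kcal/mol; all other modes together move the first's by -1.6 and the second's by +1.1 kcal/mol.

As in 79 of 100 pairs of this kind, the reaction with a hydrogen among the atoms whose bonds form or break has the lower zero-point step.

The modes above 2,500 cm-1 are the stretches of the bonds to hydrogen; in the second reaction the hydrogen whose bond breaks has no such stretch at the saddle point, and that stretch's zero-point energy comes off the barrier.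

For the dimethylamino group's move through its ring of four, -1.9 kcal/mol is the first reaction's zero-point step; the 2,894 reactions from one molecule with no hydrogen among the atoms whose bonds form or break, whose changing bonds close a ring of four, have a median of -1.9, with the first tenth at -3.3 and the last at -0.8 kcal/mol: it lies between the two tenths.

Where H4 goes from C4 to N8, -3.5 kcal/mol is the second reaction's zero-point step; the 624 reactions from one molecule, where a hydrogen goes from carbon to nitrogen, have a median of -3.9, with the first tenth at -4.9 and the last at -3.1 kcal/mol: it lies between the two tenths.

Between the amide that ends as a ketene and the aziridine that ends with two opposite charges, in electronic energy the first reaction's barrier is the higher by 2.7 kcal/mol, in free energy (low modes after Grimme, 1 M) by 4.6 kcal/mol: the gap has grown by 1.9 kcal/mol.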